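`C[SiH:3](C)[CH2:5]/[CH:8]=[CH:9]/F`

Start with what sits on the reacting atoms. Si3 carries two methyl groups and a hydrogen, and on the left it is bonded to C5, a methylene carbon. C5 is joined to C8, and C8 is double-bonded to C9, which carries a fluorine and a hydrogen. So you have a silicon atom on one end of a three-carbon chain and a fluorine on the other end. Here is the step as drawn: `C[SiH:3](C)[CH2:5]/[CH:8]=[CH:9]/F>>C[SiH:3](C)[C@H:9](F)[CH:8]=[CH2:5]`. The step drawn here, read from left to right, is a 1,3-silyl shift of an allylsilane.

Now read the two sides against each other. On the right, Si3 sits on C9, the carbon that carries the fluorine, and C5 is the terminal methylene end of a vinyl group. So Si3-C9 forms and Si3-C5 breaks. C5-C8 rises to a double bond, and C8-C9 drops to a single bond. The two methyl groups and the hydrogen stay on Si3, and the fluorine stays on C9. C9 now has four different substituents: Si3, fluorine, hydrogen and C8. What you have to carry in your head is a silicon atom that swaps one carbon neighbour for another, with the double bond moving the opposite way.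

A word on the numbers: what follows is electronic energy at B3LYP-D3(BJ)/def2-SVP in the gas phase wherever nothing else is named, with each barrier counted from the minimum at the reactant end of the path. Also, by bond order is meant the Wiberg bond order in the IAO basis, by charge the IAO charge. The path runs in one stage.

Keep your eye on the two bonds at Si3, Si3-C9 and Si3-C5. In the calculation, at 24% of the stretch of the path in which the bonds change the electronic energy at B3LYP-D3(BJ)/def2-SVP in the gas phase is 43.1 kcal/mol above the minimum at the reactant end of the path, with Si3-C9 at 2.60 Å (bond order 0.07), Si3-C5 at 2.10 Å (0.63).

Where does the transition state lie? The transition state lies at 51% of the stretch of the path in which the bonds change. Stay with Si3-C9 and Si3-C5 there: at 51% of the stretch of the path in which the bonds change the electronic energy at B3LYP-D3(BJ)/def2-SVP in the gas phase is 56.0 kcal/mol above the minimum at the reactant end of the path, with Si3-C9 at 2.34 Å (bond order 0.24), Si3-C5 at 2.39 Å (0.24). How far has the change in bond order come at the transition state? The two forming and breaking bonds have made 50% of their change in bond order at the transition state, on average: by that measure (under 40% early, over 60% late) it is central; where it lies on the way, in per cent of the stretch, is another measure.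

The point at 51% of the stretch of the path in which the bonds change is not the path's end: its energy stands 50.3 kcal/mol above the minimum at the product end of the path. The step carries a reaction energy of 5.7 kcal/mol in electronic energy between the minima at the two ends of the path at B3LYP-D3(BJ)/def2-SVP in the gas phase.

How high is the barrier of this step? The calculation gives a barrier in electronic energy above the minimum at the reactant end of the path at B3LYP-D3(BJ)/def2-SVP in the gas phase that comes to 56.0 kcal/mol. Beside it stands a barrier in electronic energy above the minimum at the reactant end of the path at ωB97M-V/def2-TZVP//B3LYP-D3(BJ)/def2-SVP in the gas phase that comes to 54.3 kcal/mol.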